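`C[CH:9](C)[C@:1](C)(N)[OH:6]`

What barrier does the calculation give for the step below at two levels of theory, where does this step stand among the steps of its class, and what allowance does a next step of that class need? C1 of the reactant `C[CH:9](C)[C@:1](C)(N)[OH:6]` is a stereocentre with four different groups: a methyl group, an amino group, the hydroxyl oxygen O6 with its hydrogen H6, and the isopropyl carbon C9. C9 carries two methyl groups and one hydrogen besides its bond to C1. The step as drawn is `C[CH:9](C)[C@:1](C)(N)[OH:6]>>C[C:1](N)=[O:6].C[CH2:9]C`. The steps of its class are taken from two public data sets and computed anew: those in which the same pattern of bonds between the same elements forms, breaks and changes in order. One neutral molecule enters, two neutral molecules come out, and no other reagent is drawn. The O6-H6 bond breaks and the C9-H6 bond forms: the hydrogen of the hydroxyl group passes from oxygen to the isopropyl carbon. The C1-C9 bond breaks, and this separates the isopropyl group from C1. The C1-O6 bond rises to a double bond. At the saddle point the reacting atoms form a ring of four atoms: C1, O6, H6 and C9. The methyl and amino groups on C1 and the two methyl groups on C9 stay in place, and none of their bonds changes. New in the first product, the acetamide `C[C:1](N)=[O:6]`, is the carbonyl group: C1 now has three neighbours and is no longer a stereocentre, and O6 carries no hydrogen. New in the second product, the propane `C[CH2:9]C`, is the second hydrogen on C9, which now forms the central methylene group between the two methyl groups.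

Electronic energies in the gas phase, barriers from the minimum at the reactant end of the path; both levels on geometries from B3LYP-D3(BJ)/def2-SVP. 66.8 kcal/mol at B3LYP/def2-SVP, 67.0 kcal/mol at B3LYP-D3(BJ)/def2-SVP: this step's barrier moves by +0.2 kcal/mol between the two. The 194 steps of its class computed alike show 0.0 kcal/mol in the median for that change, eight of ten between -0.4 kcal/mol and +0.4 kcal/mol: this step lies inside that span. The class's median move, 0.0 kcal/mol, is small: what counts on a next step of this class computed alike is the allowance: the barrier at B3LYP/def2-SVP with the median added came within 0.4 kcal/mol of the barrier at B3LYP-D3(BJ)/def2-SVP in eight of ten or more of these steps. This step's own sum, 66.8 kcal/mol, misses its barrier at B3LYP-D3(BJ)/def2-SVP by 0.2 kcal/mol: within the allowance; without the median added the miss is 0.2 kcal/mol; this step is itself among the 194 steps counted.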